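`C/[N+:4]([CH2-:5])=[CH:3]/C#N.C[C:8](C#N)=[CH2:7]`

The bonds to look at are C3-C8, C5-C7 and C8-C7, all in the reaction as drawn: `C/[N+:4]([CH2-:5])=[CH:3]/C#N.C[C:8](C#N)=[CH2:7]>>C[N:4]1[CH2:5][CH2:7][C@@:8](C)(C#N)[C@@H:3]1C#N`. As drawn, from left to right, this step is a 1,3-dipolar cycloaddition of an azomethine ylide to an alkene.

What do you have on the left? The ylide is a chain of three atoms: C5, N4 and C3. C5 is a methylene end with a formal negative charge. N4 is a nitrogen with a formal positive charge; it carries a methyl group and is drawn with a double bond to C3. C3 carries one hydrogen and a cyano group. The alkene has two doubly bonded carbons. C7 is a methylene end, and C8 carries a methyl group and a cyano group.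

Which atom meets which? Read the labels on the right. C3-C8 forms, joining the two carbons that carry the cyano groups. C5-C7 forms, joining the two methylene ends. Does any bond break? None does. C8-C7 drops to a single bond, and so does C3-N4. C5-N4 is drawn single on the left and on the right.

What is new in the product? It has a five-membered ring of N4, C5, C7, C8 and C3, neutral as drawn, with the methyl group on the ring nitrogen. C3 now bears its hydrogen and its cyano group between two ring neighbours. C8 now has four carbon neighbours: C3, C7, the methyl carbon and the cyano carbon. Both C3 and C8 are stereocentres. What shape does the transition state take? It is endo.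

Counted from the complex of the two partners: electronic energies, gas phase, geometries from B3LYP-D3(BJ)/def2-SVP throughout. The barriers here count from the complex to which the two molecules first bind: at M06-2X/def2-TZVP it lies 9.6 kcal/mol below them, and from them the barrier would read -1.9 kcal/mol, a negative number. Between M06-2X/def2-TZVP and ωB97M-V/def2-TZVP this step's barrier moves by 0.0 kcal/mol: from 7.7 kcal/mol to 7.7 kcal/mol. Eight of ten of the 308 steps of its class computed alike show a move between -0.6 kcal/mol and +0.2 kcal/mol, with a median of -0.3 kcal/mol: this step lies inside that span. The class's median move, -0.3 kcal/mol, is small: what counts on a next step of this class computed alike is the allowance: the barrier at M06-2X/def2-TZVP with the median added came within 0.5 kcal/mol of the barrier at ωB97M-V/def2-TZVP in eight of ten or more of these steps. For this step the sum is 7.4 kcal/mol and the barrier at ωB97M-V/def2-TZVP 7.7 kcal/mol: 0.3 kcal/mol apart, within the allowance; with nothing added the two barriers lie 0.0 kcal/mol apart; this step is one of the 308 steps counted.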